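Which bonds have to be made and broken in `C[c:7]1[n:4][n:6][cH:8][n:11][n:10]1.CC(C)/[CH:9]=[CH:1]/C>>CC(C)[C@@H:9]1[C@@:7]2(C)[N:4]=[N:6][C@H:8]([N:11]=[N:10]2)[C@H:1]1C`?

C7-C9 and C8-C1 have to be made, and these two are the new bonds on the product side. The step drawn here, read from left to right, is a Diels-Alder reaction of an azine with an alkene.

The azine is a six-membered ring of four nitrogens and two carbons, running C7, N4, N6, C8, N11, N10 and back to C7. C7 carries a methyl group and C8 a hydrogen. The alkene is an open chain with a trans double bond between C9 and C1; C9 carries an isopropyl group and a hydrogen, and C1 carries a methyl group and a hydrogen.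

No bond is lost outright as drawn. C9-C1 drops to a single bond. In the ring, C7-N4, C7-N10, N6-C8 and N11-C8 each drop to a single bond, while N4-N6 and N10-N11 each rise to a double bond. The product is a bicyclic molecule: C7 and C8 are its bridgeheads, linked by three two-atom bridges, N4-N6, N10-N11 and C9-C1.

The two levels differ in how the energy is computed, not in the structures: the geometries are those of B3LYP-D3(BJ)/def2-SVP; a reaction energy is the difference between the separate, relaxed molecules of the two sides; the energies are electronic, in the gas phase. The reaction energy of this step is -8.6 kcal/mol at B3LYP/def2-SVP, -21.6 kcal/mol at B3LYP-D3(BJ)/def2-SVP; the shift is -13.0 kcal/mol. Within the class, over 586 counted steps, shifts run from -12.3 kcal/mol to -8.6 kcal/mol in eight cases of ten, with a median of -10.4 kcal/mol; this step is among those counted and lies under that span. Given a further step of the class, the estimate of the reaction energy at B3LYP-D3(BJ)/def2-SVP is the value at B3LYP/def2-SVP less 10.4 kcal/mol, allowing 1.9 kcal/mol, as far as that span reaches from the median; what the margin covers is the shift's spread among the counted steps, not the error of either level. This step by the rule: -8.6 kcal/mol less 10.4 kcal/mol comes to -19.0 kcal/mol; the calculation at B3LYP-D3(BJ)/def2-SVP has -21.6 kcal/mol, a gap of 2.6 kcal/mol, outside the margin.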